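`C[N:6]=[C:3]=[N:2]c1cccc(F)c1.C[C:1](=[O:9])[OH:4]`

The bonds to be made are N2-H4 and C3-O9, and the bond to be broken is O4-H4, in the step `C[N:6]=[C:3]=[N:2]c1cccc(F)c1.C[C:1](=[O:9])[OH:4]>>C/[N:6]=[C:3](/[NH:2]c1cccc(F)c1)[O:9][C:1](C)=[O:4]`. The step drawn here, read from left to right, is an addition of a carboxylic acid to a carbodiimide over a ring of six, giving the O-acylisourea.

What stands on the left side? Two molecules. One is a carbodiimide whose two nitrogens carry unlike groups: N6 bears a methyl group, and N2 bears a phenyl ring with a fluorine atom meta to N2. C3 lies between these nitrogens, with a double bond to each, and it bears no hydrogen. The other molecule is acetic acid. Its C1 carries a methyl group, a double bond to O9 and a single bond to O4, and O4 carries H4.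

Where does H4 end up? It passes from O4 to N2. The new N2-H4 bond stands on the nitrogen that bears the fluorinated ring, and N2-C3 drops to a single bond.

Which oxygen of the acid bonds to C3? The new bond C3-O9 goes to the oxygen drawn double to C1 in the acid, and the oxygen that held H4 stays apart from C3. O9-C1 drops to a single bond, and C1-O4 rises to a double bond.

What stands on the right side? One molecule, the O-acylisourea. Its C3 is bonded to three atoms: O9, N2 and N6, the last by a double bond. O9 links C3 to the acetyl group, whose carbonyl oxygen is now O4.

Electronic energies in the gas phase are used throughout; the geometries come from B3LYP-D3(BJ)/def2-SVP and stay the same at both levels; reaction energies are differences between the separate, relaxed molecules of the two sides. This step's reaction energy reads -15.2 kcal/mol at M06-2X/def2-TZVP and -16.5 kcal/mol at ωB97M-V/def2-TZVP, a shift of -1.3 kcal/mol. In this class, with 49 steps counted, the same change of level shifts the reaction energy by -1.0 kcal/mol in the median, by -1.3 kcal/mol to -0.8 kcal/mol in eight of ten; this step, one of those counted, lies at the lower end of that span. On a further step of the class, take 1.0 kcal/mol off the value at M06-2X/def2-TZVP, and the result estimates that step's reaction energy at ωB97M-V/def2-TZVP; 0.3 kcal/mol is the margin, as far as that span reaches from the median; the margin is on the shift between the two levels alone, not on how accurate either level is. Applied to this step, the rule turns -15.2 kcal/mol into -16.2 kcal/mol (less 1.0 kcal/mol), where ωB97M-V/def2-TZVP gives -16.5 kcal/mol, 0.3 kcal/mol away, inside the margin.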